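A: On seeing `CC(N)CC(=O)O`, the forecaster thought of a fragmentation that should run through a closed array of the reacting atoms. You can read the bookkeeping off the labelled drawing, `C[CH:9]([NH2:5])[CH2:7][C:1](=O)O>>C[CH:9]=[CH2:7].O=[C:1](O)[NH2:5]`. N5 sits on C9 in the reactant and on C1 in the product.

B: Let me follow the atoms. C9 carries a methyl group and the amino group. C7 is the methylene between C9 and the carboxyl carbon C1. What has to happen to which bond?

A: C1-N5 forms. C7-C1 breaks. C9-N5 breaks. C9-C7 rises to a double bond. The pieces that leave are `C=CC` and `NC(=O)O`.

B: And no hydrogen moves in the drawn change. What did the forecaster make of that?

A: The forecaster reasoned that a ring of the four reacting atoms with no hydrogen transfer would leave the orbitals poorly aligned. It expected the barrier to be high on that account. It also thought that the lone pair of N5 could add to the carbonyl carbon C1, which should soften the climb somewhat.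

B: Where would the charge go in that picture?

A: The forecaster pictured negative charge on the carbonyl oxygen and cationic character on C9, which the methyl group should help to carry.

B: And the geometry?

A: The forecaster argued that both breaking bonds should be stretched considerably but should still be there at the top. It expected C7-C1, a bond between two carbons, to be the more stretched of the two. It thought that C9-N5 would be weaker and would be helped by the cationic character at C9.

B: Where along the path did it put the top?

A: The forecaster judged that making and breaking would be roughly balanced, so the transition state should be central.

B: Then let us go through the optimised saddle point, geometry at the start. Which starting lengths do the two breaking bonds have?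

A: The reactant minimum has C7-C1 at 1.51 Å at the reactant end of the path and C9-N5 at 1.46 Å.

B: And C7-C1 at the top?

A: The saddle point shows C7-C1 at 1.88 Å at the transition state. On this carbon-carbon distance, the forecast of 2.10 Å for C7-C1 is 0.22 Å longer than the calculated value.

B: Now the bond from C9 to nitrogen.

A: In the same structure one finds C9-N5 at 2.02 Å. The forecast of 2.00 Å for C9-N5 is 0.02 Å shorter than the calculated value and counts as a hit. The guess that C7-C1 would be the more stretched of the two does not hold: C9-N5 is stretched further.

B: What about the new bond to C1?

A: It stands as C1-N5 at 1.53 Å, and the path ends with C1-N5 at 1.36 Å at the product end of the path.

B: Lengths are one thing. How far has each bond come electronically? Tell me the convention before you quote anything.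

A: For what comes next, bond orders are Wiberg bond orders in the IAO basis and charges are IAO charges, at B3LYP-D3(BJ)/def2-SVP. By that count, C1-N5 has covered 70% of the way to its product bond order at the transition state, and C7-C1 has covered 47% of the way to its product bond order.

B: And C9-N5?

A: There C9-N5 has covered 59% of the way to its product bond order. The calculation also finds that on average the three forming and breaking bonds stand at 59% of their change in bond order.

B: Does the path have any pause in it?

A: As computed, the path runs in one stage, and the saddle point has a synchronicity of 0.90 at the transition state.

B: That brings us to the place of the top on the path.

A: The blind forecast that the transition state would be central holds: the saddle point is central.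

B: Now the energies. How are they counted?

A: The convention is this: unless something else is named, an energy here is an electronic energy at ωB97M-V/def2-TZVP on geometries from B3LYP-D3(BJ)/def2-SVP in the gas phase, and a barrier is counted from the minimum at the reactant end of the path.

B: What separates the two ends of the path?

A: The fragmentation comes with an 8.2 kcal/mol reaction energy in electronic energy between the minima at the two ends of the path at ωB97M-V/def2-TZVP//B3LYP-D3(BJ)/def2-SVP in the gas phase.

B: And the climb? Do the other functionals give something different on the same structures?

A: One check yields a 64.6 kcal/mol barrier in electronic energy above the minimum at the reactant end of the path at B3LYP-D3(BJ)/def2-SVP in the gas phase. Another yields a 68.2 kcal/mol barrier in electronic energy above the minimum at the reactant end of the path at M06-2X/def2-TZVP//B3LYP-D3(BJ)/def2-SVP in the gas phase.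

B: And the value to set against the forecast?

A: That is a 67.6 kcal/mol barrier in electronic energy above the minimum at the reactant end of the path at ωB97M-V/def2-TZVP//B3LYP-D3(BJ)/def2-SVP in the gas phase.

B: How does the height compare?

A: On the height, the blind forecast of 52.0 kcal/mol for the barrier in electronic energy above the minimum at the reactant end of the path at ωB97M-V/def2-TZVP//B3LYP-D3(BJ)/def2-SVP in the gas phase lies 15.6 kcal/mol under the calculated value.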